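Read the groups off the drawing with me: `CCC[C:12]1=[CH:13][CH:9]=[C:7](C)[CH2:10][CH2:11]1.Cl[C:8]#[CH:5]>>CCC[c:12]1[cH:13][cH:9][c:7](C)[cH:10][cH:11]1.Cl[CH:8]=[CH2:5]`. The step drawn here, read from left to right, is a transfer of two hydrogens from a cyclohexadiene to an alkyne, drawn as one step.

Start on the left, with the six-membered ring of `CCC[C:12]1=[CH:13][CH:9]=[C:7](C)[CH2:10][CH2:11]1`. What sits at the two ring carbons that give up hydrogen? C10 and C11 are neighbours, and each carries two hydrogens. And next to them? C10 is bonded to C7, which bears a methyl group, and C11 is bonded to C12, which bears a propyl group. The ring's two double bonds, as drawn, are C12-C13 and C9-C7.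

Now the partner. `[CH:5]#[C:8]Cl` is chloroethyne: C8 bears the chlorine, C5 bears one hydrogen, and C5-C8 is a triple bond.

What do you find on the right? `CCC[c:12]1[cH:13][cH:9][c:7](C)[cH:10][cH:11]1` is a benzene ring with the propyl group and the methyl group opposite each other, and C10 and C11 hold one hydrogen each. `[CH2:5]=[CH:8]Cl` is chloroethene, in which C5-C8 is a double bond.

Now follow the hydrogens. H10 passes from C10 to C5, so H10-C10 is gone and H10-C5 is new. H11 passes from C11 to C8, the carbon with the chlorine, so C11-H11 is gone and H11-C8 is new.

One set of geometries, optimised at B3LYP-D3(BJ)/def2-SVP, serves both levels; reaction energies are differences between the separate, relaxed molecules of the two sides; all energies are electronic energies in the gas phase. This step's reaction energy is -53.6 kcal/mol at M06-2X/def2-TZVP and -54.6 kcal/mol at ωB97M-V/def2-TZVP; that is a shift of -1.0 kcal/mol. For this class (46 counted steps), shifts run from -1.2 kcal/mol to -0.2 kcal/mol in eight cases of ten, with a median of -0.8 kcal/mol; this step, one of those counted, lies inside that span. For a further step of this class, its reaction energy at M06-2X/def2-TZVP less 0.8 kcal/mol stands for the one at ωB97M-V/def2-TZVP; 0.6 kcal/mol is the margin (how far that span reaches from its median); it is the shift's spread that the margin measures: how near either level comes to the true value is another matter; in this class the margin exceeds half of the median shift (0.6 kcal/mol against 0.8 kcal/mol): eight of ten counted steps shift the same way, by anything from -1.2 kcal/mol to -0.2 kcal/mol, so the rule gives the direction rather than the size. Worked on this step, -53.6 kcal/mol less 0.8 kcal/mol makes -54.4 kcal/mol; the calculation at ωB97M-V/def2-TZVP has -54.6 kcal/mol; the two values lie 0.2 kcal/mol apart, inside the margin; the rule aside, 1.0 kcal/mol separates the value at M06-2X/def2-TZVP from the value at ωB97M-V/def2-TZVP.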